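`CC(C)[N-:9]/[N+:3](C)=[N:2]/C.C[C:4]#[CH:1]`

Five atoms make up the ring in which the bonds change: N9, N3 and N2 on one molecule, C1 and C4 on the other. Let us write the whole step on the board: `CC(C)[N-:9]/[N+:3](C)=[N:2]/C.C[C:4]#[CH:1]>>CC(C)[N:9]1[N:3](C)[N:2](C)[CH:1]=[C:4]1C`. As drawn, from left to right, this step is a 1,3-dipolar cycloaddition of an azimine to an alkyne. Reading the drawing, we see N2 bonded to a methyl group and N3 bearing another, while N9 carries the isopropyl group and the negative charge. C1 carries the hydrogen of the triple bond and C4 the methyl group. The new bonds are N2-C1 and N9-C4, so a ring closes. The drawn double bond N2-N3 drops to a single bond. C1-C4 stands triple on the left and double on the right.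

Now we have one saddle point on this path, and our questions are about how to quote it. How high is the barrier? Does it stay one number when we change the kind of energy, and when we change the level?

We fix our convention here: here the level is ωB97M-V/def2-TZVP//B3LYP-D3(BJ)/def2-SVP in the gas phase, energies are told in electronic energy and a barrier is measured from the separated molecules, save where something else is named. For this saddle point the calculation gives a 32.4 kcal/mol barrier in electronic energy above the separated molecules at ωB97M-V/def2-TZVP//B3LYP-D3(BJ)/def2-SVP in the gas phase.

What happens when we leave the bare electronic energy? The zero-point correction brings us to a 33.7 kcal/mol barrier in electronic energy with zero-point energy above the separated molecules at ωB97M-V/def2-TZVP//B3LYP-D3(BJ)/def2-SVP in the gas phase. Next on the board stands a 33.0 kcal/mol barrier in enthalpy above the separated molecules at ωB97M-V/def2-TZVP//B3LYP-D3(BJ)/def2-SVP in the gas phase. Free energy comes after that, and we write a 45.6 kcal/mol barrier in free energy (harmonic, 1 atm) above the separated molecules at ωB97M-V/def2-TZVP//B3LYP-D3(BJ)/def2-SVP in the gas phase. The treatment of the low modes is the next thing we vary, and with it we have a 45.8 kcal/mol barrier in free energy (low modes after Grimme, 1 atm) above the separated molecules at ωB97M-V/def2-TZVP//B3LYP-D3(BJ)/def2-SVP in the gas phase.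

The standard state is the agreed reference at which each species is counted in a free energy, and for a dissolved species that reference is a concentration, in moles per litre, in place of a gas pressure. On that footing we write a 43.7 kcal/mol barrier in free energy (harmonic, 1 M) above the separated molecules at ωB97M-V/def2-TZVP//B3LYP-D3(BJ)/def2-SVP in the gas phase. Returning to the low modes, we arrive at a 43.9 kcal/mol barrier in free energy (low modes after Grimme, 1 M) above the separated molecules at ωB97M-V/def2-TZVP//B3LYP-D3(BJ)/def2-SVP in the gas phase.

Now we leave the structures alone and change the level. With the saddle point and the minima on both sides kept as optimised at B3LYP-D3(BJ)/def2-SVP, the barrier in electronic energy above the separated molecules in the gas phase comes to 27.5 kcal/mol at B3LYP-D3(BJ)/def2-SVP, 26.6 kcal/mol at B3LYP-D3(BJ)/6-31G(d), 30.7 kcal/mol at M06-2X/6-311+G(d,p), 29.4 kcal/mol at PBE0-D3(BJ)/def2-TZVP and 32.4 kcal/mol at ωB97M-V/def2-TZVP. Let us take the other levels one at a time. For the smaller basis, with B3LYP-D3(BJ)/def2-SVP as the reference, B3LYP-D3(BJ)/6-31G(d)//B3LYP-D3(BJ)/def2-SVP moves the barrier, counted from the separated molecules, by no more than 0.9 kcal/mol, in electronic energy in the gas phase: the two values count as about the same. Moving along the board, with B3LYP-D3(BJ)/def2-SVP as the reference, M06-2X/6-311+G(d,p)//B3LYP-D3(BJ)/def2-SVP gives a barrier, counted from the separated molecules, that is 3.2 kcal/mol higher, in electronic energy in the gas phase. And for our third comparison, with B3LYP-D3(BJ)/def2-SVP as the reference, PBE0-D3(BJ)/def2-TZVP//B3LYP-D3(BJ)/def2-SVP gives a barrier, counted from the separated molecules, that is 1.9 kcal/mol higher, in electronic energy in the gas phase.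

The path leads to the ring `CC1=CN(C)N(C)N1C(C)C`, and we close with its energy. The step has a reaction energy that comes to -59.0 kcal/mol in electronic energy between the minima at the two ends of the path at ωB97M-V/def2-TZVP//B3LYP-D3(BJ)/def2-SVP in the gas phase. It also has a reaction energy that comes to -57.4 kcal/mol in electronic energy between the minima at the two ends of the path at B3LYP-D3(BJ)/def2-SVP in the gas phase.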